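How high is the barrier of the step `C[C@@H:7]([CH:9]=[CH2:3])[CH2:6][C:4](F)=[CH2:8]>>C/[CH:7]=[CH:9]/[CH2:3][CH2:8][C:4](F)=[CH2:6]`, and what does its transition state look like, if I begin from the drawn structures alone?

On seeing these structures, the forecaster thought of one concerted shift along a chain of carbons. The step drawn here, read from left to right, is a Cope rearrangement.

Before we follow that reasoning any further, let us read the drawing together, slowly, atom by atom. In the reactant, C7 carries the methyl group and is bonded to both C9 and C6. C9 is double-bonded to C3, a terminal methylene. C6 is a methylene that joins C7 to C4. C4 carries the fluorine and is double-bonded to C8, the other terminal methylene. Walk along the chain and you pass C3, C9, C7, C6, C4 and C8, six carbons with a double bond at each end.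

Now read the product in the same way. C7 still carries its methyl group, but it is double-bonded to C9. C9 is joined to C3, C3 to C8 and C8 to C4. C4 keeps the fluorine and is double-bonded to C6, which has become the terminal methylene. So the new bond is C3-C8, and the bond that breaks is C7-C6. C9-C7 rises to a double bond, and so does C6-C4. C3-C9 drops to a single bond, and so does C4-C8.

With that picture in hand, we can return to the forecaster. The forecaster assumed a typical barrier for a simple diene as its base. It reasoned that the methyl group on C7 and the fluorine on C4 should take a little off that base. The lengths came next in its thinking. The forecaster judged that the fluorine should tighten the C3-C8 contact. It thought that C3-C8 should still be slightly longer than C7-C6, because the bond at the methyl-bearing carbon would be the one breaking. The forecaster expected a transition state midway between the two ends, and it called that central.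

Now we can turn to the calculation, and one convention comes ahead of any energy: what follows is free energy (low modes after Grimme, 1 atm) at B3LYP-D3(BJ)/def2-SVP in the gas phase, with each barrier counted from the reactant at its lowest located minimum, wherever nothing else is named.

Your question began with the height of the step, so let us take that now. The calculation arrives at a barrier that comes to 32.1 kcal/mol in free energy (low modes after Grimme, 1 atm) above the reactant at its lowest located minimum at B3LYP-D3(BJ)/def2-SVP in the gas phase. The blind forecast of 32.0 kcal/mol for the barrier in free energy (low modes after Grimme, 1 atm) above the reactant at its lowest located minimum at B3LYP-D3(BJ)/def2-SVP in the gas phase lies 0.1 kcal/mol under the calculated value and counts as a hit. The two ends of the step are separated by a reaction energy that comes to -2.5 kcal/mol in free energy (low modes after Grimme, 1 atm) between the reactant and the product, each at its lowest located minimum at B3LYP-D3(BJ)/def2-SVP in the gas phase.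

Let us go to the saddle point itself, where the reacting atoms form a ring of six atoms in the chair shape, lying roughly as in the chair form of cyclohexane. Take the bond that breaks. The optimised structures have C7-C6 measuring 1.55 Å at the reactant end of the path and C7-C6 measuring 2.07 Å at the transition state. The forecast of 2.00 Å for C7-C6 is 0.07 Å shorter than the calculated value and counts as a hit.

Now take the new bond, at the other side of the ring. Here the structures have C3-C8 measuring 1.54 Å at the product end of the path and C3-C8 measuring 2.09 Å at the transition state. The forecast of 2.08 Å for C3-C8 is 0.01 Å shorter than the calculated value and counts as a hit. C3-C8 at the transition state, 2.09 Å, and C7-C6, 2.07 Å, are about the same.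

Lengths alone leave the electrons out, so let us look at how far each bond has come, and here the charges are IAO charges and the bond orders are of Wiberg's kind, in the IAO basis. The saddle point has C3-C8 with a bond order of 0.46 at the transition state and C7-C6 with a bond order of 0.47. Around the ring it also has C9-C7 with a bond order of 1.40 and C6-C4 with a bond order of 1.39. Beside these stand C3-C9 with a bond order of 1.46 and C4-C8 with a bond order of 1.41.

You can also follow the charges on the ends of the new bond. The calculation assigns a charge of -0.29 e on C3 at the reactant end of the path and a charge of -0.25 e on C3 at the transition state. The partner atom carries a charge of -0.36 e on C8 at the reactant end of the path and a charge of -0.30 e on C8 at the transition state. At the ends of the breaking bond, the atoms carry a charge of -0.09 e on C7 at the reactant end of the path and a charge of -0.09 e on C7 at the transition state, then a charge of -0.26 e on C6 at the reactant end of the path and a charge of -0.31 e on C6 at the transition state.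

That leaves the look of the transition state, the second half of your question. C3-C8 stands at 47% of its change in bond order, and C7-C6 stands at 51% of its change in bond order. On average the two forming and breaking bonds stand at 49% of their change in bond order. C7-C6 and C3-C8 are about equally far along at the transition state, with a synchronicity of 0.95 at the transition state. Along the path the bonds change in one stage. The blind forecast that the transition state would be central holds: the transition state is central.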